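`COB(OC)[C:7]1=[CH:3][C@@H:5]2[C:9](C)=[CH:1][C@H:8]1[C:6](=O)[O:4]2>>COB(OC)[c:7]1[cH:8][cH:1][c:9](C)[cH:5][cH:3]1.O=[C:6]=[O:4]`

`CC(C)(C)[C:7]1=[CH:3][C@H:5]2[C:9](C)=[CH:1][C@@H:8]1[C:6](=O)[O:4]2>>CC(C)(C)[c:7]1[cH:8][cH:1][c:9](C)[cH:5][cH:3]1.O=[C:6]=[O:4]`

Each of the two reactions drawn here, read from left to right, is a retro-Diels-Alder loss of carbon dioxide from the bicyclic adduct of a 2-pyrone and an alkyne.

The dimethoxyboryl member and the tert-butyl member share everything but one group: the same bicyclic skeleton, the same methyl group on C9, the same two bonds to break. Each starting molecule holds a six-membered carbon ring with two double bonds. The ring carbons C5 and C8 are the bridgeheads, and a cyclic ester bridge spans them: C8 carries the carbonyl carbon C6, and C6 is tied through O4 to C5. The ring double bonds are C7-C3 and C1-C9, and each of them has one bridgehead at either end. In both members C8-C6 breaks and C5-O4 breaks, and no new bond joins atoms that were apart. C6 leaves with its carbonyl oxygen and with O4, and O4-C6 rises to a double bond: that fragment is carbon dioxide. The six ring carbons stay behind as a benzene ring, in which C8-C1, C8-C7, C9-C5 and C5-C3 gain double-bond character. The one change sits on C7: the dimethoxyboryl member has a boron there bearing two methoxy groups, and the tert-butyl member has the central carbon of a tert-butyl group. C7 itself neither gains nor loses a bond partner; it stands next to C8, which loses C6. C7 and C9 lie opposite each other in the ring, so each benzene product carries its varied group and the methyl group para to one another.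

The geometries come from B3LYP-D3(BJ)/def2-SVP for both kinds of energy, the harmonic frequencies from the same level; the numbers compared are barriers at B3LYP-D3(BJ)/def2-SVP in the gas phase; which barrier is the lower is said only for gaps over 1.0 kcal/mol; the zero of both barriers is the reactant at its lowest located minimum; the zero-point-corrected energy is the electronic energy plus the zero-point energy of the harmonic vibrations.

In electronic energy, the dimethoxyboryl member has a barrier of 16.8 kcal/mol and the tert-butyl member one of 14.7 kcal/mol: the two lie 2.1 kcal/mol apart, and the tert-butyl member has the lower barrier.

The dimethoxyboryl member comes to a barrier of 14.8 kcal/mol in the zero-point-corrected energy, the tert-butyl member to one of 13.1 kcal/mol: the tert-butyl member has the lower barrier, by 1.7 kcal/mol.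

From electronic energy to the zero-point-corrected energy the dimethoxyboryl member's barrier moves by -2.0 kcal/mol and the tert-butyl member's by -1.6 kcal/mol; the gap, the tert-butyl member's barrier less the dimethoxyboryl member's, goes from -2.1 kcal/mol to -1.7 kcal/mol: a move of 0.4 kcal/mol.

For the 329 pairs counted in this class, which 247 reactions make up, a gap moves by 0.1 kcal/mol in the median where a barrier moves by 1.7 kcal/mol (sizes alone), and by 0.2 kcal/mol or less in eight pairs of ten; of the 129 pairs whose gap is called in electronic energy, the order in the zero-point-corrected energy is the same in 123, the reverse in none and too close to call in 6; this pair is among those counted.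

When a further pair of the class is taken up, what the gap is in electronic energy serves as the estimate in the zero-point-corrected energy, and eight of ten stay within 0.2 kcal/mol of that; the barriers themselves move at least twice as far: 1.7 kcal/mol in the median against 0.1 kcal/mol; these numbers leave aside how near the harmonic treatment comes to the truth.

For this pair the gap's move is 0.4 kcal/mol: beyond the 0.2 kcal/mol that covers eight cases of ten; the pair's order holds: the tert-butyl member has the lower barrier in electronic energy and in the zero-point-corrected energy.

How often such an estimate holds was counted on some computed cases of the class; for further cases it may hold less often.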